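Problem. Two molecules, `N[C:8](O)=[O:2]` and `O[C:1]1([OH:6])C[CH2:3]1`, combine to a single product in the reaction `N[C:8](O)=[O:2].O[C:1]1([OH:6])C[CH2:3]1>>N[C:8](O)([OH:2])[CH2:3]C[C:1](O)=[O:6]`. How high is the barrier, and how long are the four forming and breaking bonds at the transition state? The answer is wanted in the following convention. The saddle point and the energies are the RGD1 data set's: electronic energies at B3LYP-D3/TZVP in the gas phase, each side as the set optimised it, each molecule on its own. The set assigned the saddle point to this reaction with a trained classifier and reports no path followed from it at a DFT level. Bond orders (Wiberg, IAO basis) and IAO charges are ours, at B3LYP-D3(BJ)/def2-SVP on the set's geometries.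

Solution. The drawn structures fix the bookkeeping. In the reactant, C1 and C3 are members of a three-membered carbon ring, and C1 bears two hydroxyl groups, one of them O6 with H6. In the product, C3 is bonded to C8, the former H6 sits on O2, and C1 is the carbon of a carboxylic acid group. So C8-C3 forms, O2-H6 forms, C3-C1 breaks and O6-H6 breaks. The reacting atoms C1, C3, C8, O2, H6 and O6 form a ring of six atoms at the transition state.

What would one estimate from the structures alone? The forecaster reasoned that the opening of the small ring and the new acid carbonyl at C1 should help the reaction. It reasoned that the carbonyl carbon C8 should be a poor electrophile, since the amino and the hydroxyl group both donate into it. A carbon-carbon single bond was expected to be a reluctant nucleophile, so a high barrier was expected. The forecaster argued that O2 should need the proton to make C8 electrophilic enough, so H6 was expected to stand near the middle between the two oxygen atoms. The ring bond C3-C1 was expected to be strongly stretched.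

For the height, the calculation finds a 32.1 kcal/mol barrier above the separate reactants. On this energy: the blind forecast of 45.0 kcal/mol for the barrier lies 12.9 kcal/mol over the calculated value. The two sides differ by a -36.0 kcal/mol reaction energy. The way back has a reverse barrier above the product that comes to 68.1 kcal/mol.

Next the geometry. The optimised saddle point has C8-C3 at 2.47 Å and O2-H6 at 1.42 Å and C3-C1 at 2.30 Å and O6-H6 at 1.07 Å at the transition state. For the ring bond, the forecast of 2.02 Å for C3-C1 is 0.28 Å shorter than the calculated value. The forecast of 1.25 Å for O6-H6 is 0.18 Å longer than the calculated value. How far has each bond come? In terms of bond order, C3-C1 stands at 74% of its change in bond order, and O6-H6 stands at 35% of its change in bond order. Across the proton, at the transition state, O6-H6 and O2-H6 are about equally far along.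

Answer: a barrier of 32.1 kcal/mol above the separate reactants at B3LYP-D3/TZVP; C8-C3 at 2.47 Å and O2-H6 at 1.42 Å and C3-C1 at 2.30 Å and O6-H6 at 1.07 Å at the transition state. A second calculation, at the more reliable ωB97M-V/def2-TZVP//B3LYP-D3(BJ)/def2-SVP and with each molecule at its lowest located minimum, gives this step a forward barrier of 44.6 kcal/mol.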